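Which groups sit on the reacting atoms of `CC(C)/[CH:4]=[S+:6]/[O-:3].C/[CH:8]=[CH:7]/c1ccco1>>CC(C)[C@@H:4]1[S:6][O:3][C@@H:7](c2ccco2)[C@@H:8]1C`? C4 carries an isopropyl group and one hydrogen, and its other neighbour is S6, which bears O3. On the alkene, C7 carries the furan ring and C8 carries a methyl group. The step drawn here, read from left to right, is a 1,3-dipolar cycloaddition of a sulfine (a thiocarbonyl oxide) to an alkene. What has to change? C4-C8 forms, O3-C7 forms, and C8-C7 drops to a single bond, as does C4-S6. The product holds a ring of five atoms, with S6 and O3 adjacent.

What could anyone say from these structures alone? The forecaster reasoned that the furan ring would ease the barrier through conjugation with charge developing at C7. It expected the substituents on C4 and C8 to raise the barrier a little. The forecaster reasoned that trading two pi bonds for two sigma bonds should make the step clearly downhill. It expected the weak sulfur-oxygen single bond and the carbon-sulfur single bond in the ring to temper that gain.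

How high is the climb? A convention has to come first: what follows is electronic energy at ωB97M-V/def2-TZVP on geometries from B3LYP-D3(BJ)/def2-SVP in the gas phase wherever nothing else is named, with each barrier counted from the separated molecules. On those terms the calculation gives an 18.4 kcal/mol barrier in electronic energy above the separated molecules at ωB97M-V/def2-TZVP//B3LYP-D3(BJ)/def2-SVP in the gas phase. The blind forecast of 17.0 kcal/mol for the barrier in electronic energy above the separated molecules at ωB97M-V/def2-TZVP//B3LYP-D3(BJ)/def2-SVP in the gas phase lies 1.4 kcal/mol under the calculated value and counts as a hit.

Does the starting point matter? The reactant end of the path is a minimum of its own, the complex of the two partners, and counting from it yields a 25.6 kcal/mol barrier in electronic energy above the complex of the two partners at ωB97M-V/def2-TZVP//B3LYP-D3(BJ)/def2-SVP in the gas phase. How far apart do the two zeros lie? Counted from the complex of the two partners the barrier in electronic energy at B3LYP-D3(BJ)/def2-SVP in the gas phase is 10.5 kcal/mol higher than counted from the separated molecules. The depth of the complex is no sharp number here: in a double-zeta basis close partners borrow each other's basis functions, and that lowers both the complex and the transition state by a few kcal/mol against the separated molecules.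

Does the level of theory change the answer? Keeping the geometries fixed, the barrier in electronic energy above the separated molecules in the gas phase, always with the saddle point and the minima on both sides as optimised at B3LYP-D3(BJ)/def2-SVP, comes to 6.3 kcal/mol at B3LYP-D3(BJ)/def2-SVP, 18.1 kcal/mol at B3LYP/6-31G(d), 18.0 kcal/mol at M06-2X/def2-TZVP, 12.1 kcal/mol at ωB97X-D/def2-SVP and 18.4 kcal/mol at ωB97M-V/def2-TZVP. Each departure from the geometry's own level can also be stated as a shift. Set against B3LYP-D3(BJ)/def2-SVP, B3LYP/6-31G(d)//B3LYP-D3(BJ)/def2-SVP raises the barrier, counted from the separated molecules, by 11.8 kcal/mol, both in electronic energy in the gas phase. Set against B3LYP-D3(BJ)/def2-SVP, M06-2X/def2-TZVP//B3LYP-D3(BJ)/def2-SVP raises the barrier, counted from the separated molecules, by 11.7 kcal/mol, both in electronic energy in the gas phase. The remaining comparison is this one: set against B3LYP-D3(BJ)/def2-SVP, ωB97X-D/def2-SVP//B3LYP-D3(BJ)/def2-SVP raises the barrier, counted from the separated molecules, by 5.8 kcal/mol, both in electronic energy in the gas phase.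

What of a surrounding medium? For the first solvent, going from the gas phase to a conductor-like polarizable continuum model of toluene at B3LYP-D3(BJ)/def2-SVP, in electronic energy, moves the barrier, counted from the separated molecules, by 0.9 kcal/mol, which counts as about the same, and going from the gas phase to the SMD (solvation model based on density) continuum model of toluene at B3LYP-D3(BJ)/def2-SVP, in electronic energy, raises the barrier, counted from the separated molecules, by 2.0 kcal/mol. Then the second solvent: going from the gas phase to a conductor-like polarizable continuum model of acetonitrile at B3LYP-D3(BJ)/def2-SVP, in electronic energy, raises the barrier, counted from the separated molecules, by 1.5 kcal/mol, and going from the gas phase to the SMD (solvation model based on density) continuum model of acetonitrile at B3LYP-D3(BJ)/def2-SVP, in electronic energy, raises the barrier, counted from the separated molecules, by 2.0 kcal/mol.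

Where does the step lead? The path ends with a -23.0 kcal/mol reaction energy in electronic energy between the minima at the two ends of the path at ωB97M-V/def2-TZVP//B3LYP-D3(BJ)/def2-SVP in the gas phase. The geometry's level gives a -26.6 kcal/mol reaction energy in electronic energy between the minima at the two ends of the path at B3LYP-D3(BJ)/def2-SVP in the gas phase. The two sides show a -32.0 kcal/mol reaction energy in electronic energy between the separate, relaxed molecules of the two sides at ωB97M-V/def2-TZVP//B3LYP-D3(BJ)/def2-SVP in the gas phase. The blind forecast of -27.0 kcal/mol for the reaction energy in electronic energy between the separate, relaxed molecules of the two sides at ωB97M-V/def2-TZVP//B3LYP-D3(BJ)/def2-SVP in the gas phase lies 5.0 kcal/mol over the calculated value. The transition state computed for this step is the endo one; the exo one lies lower in energy. Endo and exo go by the alkene's methyl group here, and not by its aryl group.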